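Start with what is drawn. In `C/[N+:4]([O-:5])=[CH:8]/C1CC1` N4 carries a methyl group and O5, with a positive formal charge on N4 and a negative one on O5. C8 is double-bonded to N4 and bears a cyclopropyl group and one hydrogen. In `CS[C:9]#[C:3]C` the triple bond runs between C9, which carries the methylthio group, and C3, which carries a methyl group. So the chain O5, N4, C8 has two ends to place on the two ends of the triple bond, and there are two ways of doing it.

One pairing is `C/[N+:4]([O-:5])=[CH:8]/C1CC1.CS[C:9]#[C:3]C>>CS[C:9]1=[C:3](C)[O:5][N:4](C)[C@H:8]1C1CC1`: C8-C9 forms and O5-C3 forms, giving `CS[C:9]1=[C:3](C)[O:5][N:4](C)[C@H:8]1C1CC1`. In that ring the methylthio group stands on C9, next to C8, and the methyl group on C3, next to O5. The other pairing is `C/[N+:4]([O-:5])=[CH:8]/C1CC1.CS[C:9]#[C:3]C>>CS[C:9]1=[C:3](C)[C@@H:8](C2CC2)[N:4](C)[O:5]1`: C8-C3 forms and O5-C9 forms, giving `CS[C:9]1=[C:3](C)[C@@H:8](C2CC2)[N:4](C)[O:5]1`, with the methylthio group on C9, next to O5, and the methyl group on C3, next to C8. In both, two bonds form, a five-membered ring closes, C8-N4 drops to a single bond and the triple bond between C9 and C3 becomes a double bond. Names for my notes: the methylthio-bearing carbon at carbon path joins C9 to C8, and the methylthio-bearing carbon at oxygen path joins C9 to O5.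

What would the structures alone suggest? The forecaster reasoned that O5 would be the nucleophilic end of the dipole and C8 the electrophilic end. It reasoned that the sulfur lone pair would push electron density onto C3 and leave C9 relatively electron-poor. The forecaster expected that C8 would bond to C3 and O5 to C9 with the adjacent sulfur stabilizing positive character at C9. The forecaster judged that the opposite pairing would run against the polarization of both partners. The forecaster expected that the methylthio-bearing carbon at oxygen path would have the lower barrier. It thought that sulfur would polarize the triple bond only moderately and that the preference would be clear but not enormous.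

For the energies, the level is ωB97M-V/def2-TZVP//B3LYP-D3(BJ)/def2-SVP in the gas phase, the energies are given in electronic energy and a barrier is counted from the separated molecules, unless something else is named. The blind forecast that the methylthio-bearing carbon at oxygen path would have the lower barrier does not hold: the barrier in electronic energy above the separated molecules at ωB97M-V/def2-TZVP//B3LYP-D3(BJ)/def2-SVP in the gas phase on the methylthio-bearing carbon at oxygen path, 14.9 kcal/mol, is higher than that on the methylthio-bearing carbon at carbon path, 11.0 kcal/mol. On the size of the gap, the blind forecast of 3.0 kcal/mol for the gap by which the methylthio-bearing carbon at oxygen path would lie below the other, both barriers taken in electronic energy above the separated molecules at ωB97M-V/def2-TZVP//B3LYP-D3(BJ)/def2-SVP in the gas phase, came out 6.9 kcal/mol too large.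

Now the saddle points themselves. Each has a ring of five reacting atoms. The optimised saddle point of the pairing that joins C9 to C8 has 2.26 Å for C8-C9 and 2.07 Å for O5-C3 at the transition state of the methylthio-bearing carbon at carbon path. To judge progress, the bond orders are of Wiberg's kind, in the IAO basis and the charges are IAO charges, at B3LYP-D3(BJ)/def2-SVP. At the transition state of the methylthio-bearing carbon at carbon path, O5-C3 and C8-C9 are about equally far along. The pairing that joins C9 to O5 has 2.14 Å for C8-C3 and 2.30 Å for O5-C9 at the transition state of the methylthio-bearing carbon at oxygen path. The transition state is early in both paths.

Setting the two saddle points side by side, the barrier in electronic energy above the separated molecules at ωB97M-V/def2-TZVP//B3LYP-D3(BJ)/def2-SVP in the gas phase of the methylthio-bearing carbon at oxygen path lies 3.9 kcal/mol above that of the methylthio-bearing carbon at carbon path. The methylthio-bearing carbon at carbon path is favoured over the methylthio-bearing carbon at oxygen path, of the paths computed.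

What differs between the two saddle points? Charges are the place to look, atom by atom. On the nitrone carbon, the charge on C8 at the transition state of the methylthio-bearing carbon at carbon path, -0.01 e, and that at the transition state of the methylthio-bearing carbon at oxygen path, -0.02 e, are about the same. At the oxygen end, the charge on O5 at the transition state of the methylthio-bearing carbon at oxygen path, -0.47 e, is more negative than that at the transition state of the methylthio-bearing carbon at carbon path, -0.44 e. For the two alkyne carbons, one path has a charge of -0.30 e on C9 at the transition state of the methylthio-bearing carbon at carbon path and a charge of 0.00 e on C3. The other path has a charge of -0.21 e on C9 at the transition state of the methylthio-bearing carbon at oxygen path and a charge of -0.09 e on C3.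

Turning to the two rings as products, the reaction energy in electronic energy between the separate, relaxed molecules of the two sides at ωB97M-V/def2-TZVP//B3LYP-D3(BJ)/def2-SVP in the gas phase on the methylthio-bearing carbon at carbon path, -52.2 kcal/mol, is lower than that on the methylthio-bearing carbon at oxygen path, -49.3 kcal/mol. To close on the barriers, the barrier in electronic energy above the separated molecules at B3LYP-D3(BJ)/def2-SVP in the gas phase on the methylthio-bearing carbon at carbon path, 6.4 kcal/mol, is lower than that on the methylthio-bearing carbon at oxygen path, 8.8 kcal/mol.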